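Which bonds have to be broken and made in `C[C@@H:3]1[C:5](=O)[NH:9][CH2:6]1>>C[CH:3]=[CH2:6].O=[C:5]=[NH:9]`? C3-C5 and C6-N9 break, and these are the two bonds that are lost. No bond forms between atoms that are apart in the reactant. The two remaining ring bonds stay, each with a change of order: C3-C6 rises to a double bond, and N9-C5 rises to a double bond.

A class means here the same pattern of bonds that form, break or change their order, between the same elements; its members are steps of two public data sets, computed anew.

What is the reactant? It is a four-membered lactam, drawn as one ring of C3, C5, N9 and C6. C5 and N9 form the amide unit of that ring: C5 carries the carbonyl oxygen, and N9 carries one hydrogen.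

What sits at the other two ring atoms? C3 bears a methyl group and one hydrogen, and it is the one stereocentre of the molecule, with its configuration fixed in the drawing. C6 is a methylene group, joined to C3 on one side and to N9 on the other. The methyl group is the one carbon substituent on the ring.

Which bonds of the ring are lost? C3-C5 and C6-N9 lie on opposite sides of the ring, so the ring opens into two separate molecules.

What is new in those molecules? Propene has its double bond between C3 and C6, with C6 now a terminal methylene group and C3 no longer a stereocentre. Isocyanic acid has C5 doubly bonded to both the oxygen and N9, and N9 still bears its hydrogen.

Where do the reacting atoms stand between the two ends? At the saddle point, C3, C5, N9 and C6 form a ring of four atoms.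

On geometries from B3LYP-D3(BJ)/def2-SVP throughout: electronic energies in the gas phase, with barriers from the minimum at the reactant end of the path.

From B3LYP/def2-SVP to B3LYP-D3(BJ)/def2-SVP this step's barrier goes from 54.0 kcal/mol to 53.5 kcal/mol: by -0.5 kcal/mol. That move has a median of -0.5 kcal/mol in its class (85 steps computed alike) and runs from -0.8 kcal/mol to +0.1 kcal/mol in eight of ten: this step lies inside that span. Between B3LYP/def2-SVP and B3LYP-D3(BJ)/def2-SVP the class's median move is small, -0.5 kcal/mol: on a next step of this class computed alike it is the allowance that counts: 0.6 kcal/mol around the barrier at B3LYP/def2-SVP with the median added, as in eight of ten or more of these steps. On this step itself 54.0 kcal/mol with the median added gives 53.5 kcal/mol, 0.0 kcal/mol from the 53.5 kcal/mol at B3LYP-D3(BJ)/def2-SVP: within that allowance; without the median added the miss is 0.5 kcal/mol; this step is itself among the 85 steps counted.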